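How high is the barrier of the step `O=C[c:7]1[cH:4][cH:5]o[cH:6]1.Fc1ccc([CH:8]=[O:1])cc1>>O=C[C:7]1=[CH:4][C@@H:5]2O[C@H:6]1[C@H:8](c1ccc(F)cc1)[O:1]2` at each of three levels of theory, and what reaction energy does each level give?

In the furan, a formyl group sits on C7, whose ring neighbours are C6 and C4. C6 and C5 are the two ring carbons bonded to the ring oxygen, so C6 stands next to the carbon with the formyl group, and C5 stands one atom further on, beyond C4. In the aromatic aldehyde, C8 carries a hydrogen and a fluorophenyl group and is double-bonded to O1.

Comparing the two sides of the drawing, two bonds form: C6-C8 forms and C5-O1 forms. C7-C4 rises to a double bond. C6-C7 and C4-C5 each drop to a single bond, and C8-O1 drops to a single bond. The ring oxygen keeps its bonds to C5 and C6.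

The step drawn here, read from left to right, is a hetero-Diels-Alder reaction of a diene with a heterodienophile.

At the saddle point the reacting atoms form a ring of six atoms, and the transition state is endo. This saddle point and the minima on both sides were optimised at B3LYP-D3(BJ)/def2-SVP in the gas phase, and every other level here is a single point on those geometries. What barrier does each level give, and what is its shift against the geometry's own level?

Unless the sentence names something else, read every energy as electronic energy at B3LYP-D3(BJ)/def2-SVP in the gas phase and every barrier as measured from the separated molecules. The optimised structures yield a barrier that comes to 25.2 kcal/mol in electronic energy above the separated molecules at B3LYP-D3(BJ)/def2-SVP in the gas phase. Between the two sides the calculation finds an 8.9 kcal/mol reaction energy in electronic energy between the separate, relaxed molecules of the two sides at B3LYP-D3(BJ)/def2-SVP in the gas phase.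

Another basis set with the same functional yields a barrier that comes to 24.1 kcal/mol in electronic energy above the separated molecules at B3LYP-D3(BJ)/6-31G(d)//B3LYP-D3(BJ)/def2-SVP in the gas phase. For the two sides these single points yield a 6.9 kcal/mol reaction energy in electronic energy between the separate, relaxed molecules of the two sides at B3LYP-D3(BJ)/6-31G(d)//B3LYP-D3(BJ)/def2-SVP in the gas phase. Going from B3LYP-D3(BJ)/def2-SVP to B3LYP-D3(BJ)/6-31G(d)//B3LYP-D3(BJ)/def2-SVP, in electronic energy in the gas phase, lowers the barrier, counted from the separated molecules, by 1.1 kcal/mol.

Last, another functional with another basis set yields a barrier that comes to 24.2 kcal/mol in electronic energy above the separated molecules at PBE0-D3(BJ)/def2-TZVP//B3LYP-D3(BJ)/def2-SVP in the gas phase. For the two sides these single points yield a 4.0 kcal/mol reaction energy in electronic energy between the separate, relaxed molecules of the two sides at PBE0-D3(BJ)/def2-TZVP//B3LYP-D3(BJ)/def2-SVP in the gas phase. Going from B3LYP-D3(BJ)/def2-SVP to PBE0-D3(BJ)/def2-TZVP//B3LYP-D3(BJ)/def2-SVP, in electronic energy in the gas phase, moves the barrier, counted from the separated molecules, by 1.0 kcal/mol: the two values count as about the same.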